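How does this open chain become a triazole ring, and what does the path look like on the way?

Let us start with the bonds, and with the reaction as drawn: `CC[C:7](/[CH:3]=[N:9]/C[Si](C)(C)C)=[N+:5]=[N-:6]>>CC[c:7]1[cH:3][n:9](C[Si](C)(C)C)[n:6][n:5]1`. One bond has to be made, N9-N6, and nothing has to be broken. As drawn, from left to right, this step is a ring closure of an alpha-diazoimine to a 1,2,3-triazole.

Read the left side atom by atom. C7 carries the ethyl group and the diazo unit, in which N5 is the middle nitrogen with a formal plus charge and N6 the outer nitrogen with a formal minus charge. C7 is also joined by a single bond to C3, and C3 is the carbon of the imine, with a double bond to N9. N9 in turn bears the trimethylsilylmethyl group. So the open chain runs N6, N5, C7, C3, N9, and its two ends are the atoms that have to meet. Keep that chain in front of you: each label below sits on it.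

The right side holds a five-membered ring. Going round it, one meets C7, C3, N9, N6 and N5 in turn. N9 keeps its trimethylsilylmethyl group, C7 its ethyl group and C3 its hydrogen.

For the bonds along the way, bond orders are Wiberg bond orders in the IAO basis. C3-C7, drawn single on the left, gains double-bond character in the ring; N9-C3 and N5-N6, drawn double on the left, are ring bonds on the right. Along the path the bonds change in one stage.

Now the energies enter. Unless the sentence names something else, read every energy as electronic energy at B3LYP-D3(BJ)/def2-SVP in the gas phase and every barrier as measured from the minimum at the reactant end of the path. The bond to watch is N9-N6, between the two ends of the chain. 2% into the stretch of the path in which the bonds change, the electronic energy at B3LYP-D3(BJ)/def2-SVP in the gas phase stands at 5.4 kcal/mol above the minimum at the reactant end of the path; N9-N6 is 2.63 Å long (bond order 0.14).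

Where does the transition state lie? The transition state is reached at 30% of the stretch of the path in which the bonds change. How far has the bond change come there? Judged by how far the bond change has come at the transition state, 20% (under 40% early, over 60% late), the transition state is early; the per cent of the stretch says where it lies on the way, which is another measure. How high is it? The climb comes out as a 7.0 kcal/mol barrier at B3LYP-D3(BJ)/def2-SVP in the gas phase, in electronic energy, above the minimum at the reactant end of the path. Beside it stands a 9.0 kcal/mol barrier at ωB97M-V/def2-TZVP//B3LYP-D3(BJ)/def2-SVP in the gas phase, in electronic energy, above the minimum at the reactant end of the path.

At what point of the stretch is N9-N6 half changed? N9-N6 is half changed at 62% of the stretch of the path in which the bonds change. Stay with N9-N6 for one further point. 96% into the stretch of the path in which the bonds change, the electronic energy at B3LYP-D3(BJ)/def2-SVP in the gas phase stands at 15.1 kcal/mol below the minimum at the reactant end of the path; N9-N6 is 1.46 Å long (bond order 1.14). At 96% of that stretch the path is not yet at its end: the energy there lies 10.7 kcal/mol above the minimum at the product end of the path. The step comes out with a -25.8 kcal/mol reaction energy at B3LYP-D3(BJ)/def2-SVP in the gas phase, in electronic energy, between the minima at the two ends of the path.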